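`C[C:3]1=[C:7](C)[C@@H:1]2[CH:4]=[C:2](C(F)(F)F)[C@H:10]1[C:6](=O)[O:9]2`

Methyl groups on C3 and C7 and a trifluoromethyl group on C2 mark the reactant of `C[C:3]1=[C:7](C)[C@@H:1]2[CH:4]=[C:2](C(F)(F)F)[C@H:10]1[C:6](=O)[O:9]2>>O=[C:6]=[O:9].C[c:3]1[cH:10][c:2](C(F)(F)F)[cH:4][cH:1][c:7]1C`. C3 and C7 are joined by a double bond, and so are C2 and C4, with C4 bearing a hydrogen. C1 and C10 each bear one hydrogen and are linked to one another along three paths: through C7 and C3, through C4 and C2, and through O9 and C6. C6 is a carbonyl carbon, with a double bond to its own oxygen and a single bond to O9. The neighbours of C10 are C2 with its trifluoromethyl group, C3 with its methyl group, and C6. The neighbours of C1 are C4, C7 with its methyl group, and O9. In the reaction C10-C6 breaks and C1-O9 breaks; C6 departs with O9 and the carbonyl oxygen as carbon dioxide, in which O9-C6 rises to a double bond. The six carbons C1, C4, C2, C10, C3 and C7 now form a benzene ring: C10-C2, C10-C3, C4-C1 and C1-C7 gain double-bond character, C2-C4 and C3-C7 pass from drawn double bonds to bonds of that ring, and C1 and C10 each bear a hydrogen as their one substituent. Of this reaction's class 47 reactions are computed by us and summarised on a card (the numbers of one class's reactions, counted together); each is, as drawn, a retro-Diels-Alder loss of carbon dioxide from the bicyclic adduct of a 2-pyrone and an alkyne; without exception they start from the adduct of 2-pyrone, or a 2-pyrone with one group at position 3, 4, 5 or 6, and a disubstituted alkyne; they have 11 to 15 non-hydrogen atoms in all. Electronic energies throughout, at ωB97M-V/def2-TZVP//B3LYP-D3(BJ)/def2-SVP in the gas phase; barriers are measured from the minimum at the reactant end of the path. The barriers on the card centre on a median of 19.2 kcal/mol and, for eight of ten, stay between 16.9 kcal/mol and 21.3 kcal/mol. On its own members, one left out at a time, the card's estimate errs by 1.9 kcal/mol on the mean and stays within two kcal/mol for 68% of them. For this reaction the estimate, the median of the other members, is 19.2 kcal/mol. Calculated, this reaction's barrier is 21.3 kcal/mol. That lies at the upper edge of the span of the card's middle eight tenths, within 0.1 kcal/mol of that end. The estimate is 2.1 kcal/mol too low; this miss is about as large as the card's mean error, 1.9 kcal/mol. At the saddle point, for C10-C6 eight of ten of the card's reactions have 1.67 Å to 1.81 Å, the card estimates 1.73 Å, and the calculation gives 1.74 Å; for C1-O9 eight of ten of the card's reactions have 1.88 Å to 1.96 Å, the card estimates 1.93 Å, and the calculation gives 1.95 Å.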